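On seeing `C[S:7](C)=O.Fc1c(F)c(F)c([C:5](=[O:6])[O:3][OH:9])c(F)c1F>>C[S:7](C)(=O)=[O:9].Fc1c(F)c(F)c([C:5]([OH:6])=[O:3])c(F)c1F`, the forecaster thought that oxygen O9 would pass straight from the peroxide to the sulfur S7. As drawn, from left to right, this step is an oxidation of a sulfoxide to a sulfone by a peracid. Take a moment to place the atoms: partner A is `C[S:7](C)=O`, which bears S7, and partner B is `[O:6]=[C:5]([O:3][OH:9])c1c(F)c(F)c(F)c(F)c1F`, which bears H9, O3, C5, O6 and O9. Now read the drawing the way you would on the board. Two bonds form, S7-O9 and H9-O6, and two break, O9-H9 and O9-O3. In the drawn product O3-C5 rises to a double bond and C5-O6 drops to a single bond, so the acid leaves with the former H9 on O6.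

What could you say from that alone, with no calculation at hand? The forecaster reasoned that the lone pair on S7 would attack O9 as the weak O9-O3 bond stretched. The forecaster expected the pentafluorophenyl ring to make the carboxyl end a better leaving group and to lower the climb. A sulfoxide sulfur should be a poor nucleophile, so the attack should be hard. The forecaster argued that bringing two molecules together would add an entropic cost on top. The forecaster judged that these three points would combine into a single figure for the barrier. And the geometry? O9-O3 should be stretched well past its normal length at the saddle point, and S7-O9 should still be long. The forecaster pictured H9 still essentially bonded to O9, and O9-H9 would be lengthened only slightly. The forecaster concluded that advanced bond breaking and lagging proton transfer and sulfur-oxygen bonding would make a central transition state.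

Now turn to the calculation, and begin with the frontier orbitals of the two partners. Which pairing lies closer? The gap from the HOMO of partner A to the LUMO of partner B at B3LYP-D3(BJ)/def2-SVP, 3.7 eV, is smaller than the gap from the HOMO of partner B to the LUMO of partner A at B3LYP-D3(BJ)/def2-SVP, 8.8 eV.

How high is the pass? What follows is free energy (low modes after Grimme, 1 M) at ωB97X-D/def2-TZVP on geometries from B3LYP-D3(BJ)/def2-SVP in the gas phase wherever nothing else is named, with each barrier counted from the separated molecules. Keeping the structures of the saddle point and of the minima on both sides as B3LYP-D3(BJ)/def2-SVP gave them, the barrier in free energy (low modes after Grimme, 1 M) above the separated molecules in the gas phase is 13.5 kcal/mol at B3LYP-D3(BJ)/def2-SVP, 12.9 kcal/mol at B3LYP-D3(BJ)/6-31G(d), 13.7 kcal/mol at B3LYP-D3(BJ)/def2-TZVP, 21.4 kcal/mol at ωB97X-D/6-311+G(d,p) and 23.7 kcal/mol at ωB97X-D/def2-TZVP. The blind forecast of 26.0 kcal/mol for the barrier in free energy (low modes after Grimme, 1 M) above the separated molecules at ωB97X-D/def2-TZVP//B3LYP-D3(BJ)/def2-SVP in the gas phase came out 2.3 kcal/mol too high. What does a surrounding medium do? Going from the gas phase to the SMD (solvation model based on density) continuum model of acetonitrile at B3LYP-D3(BJ)/def2-SVP, in electronic energy, moves the barrier, counted from the separated molecules, by 0.8 kcal/mol, which counts as about the same. Across the whole step you have a reaction energy in free energy (low modes after Grimme, 1 M) between the separate, relaxed molecules of the two sides at ωB97X-D/def2-TZVP//B3LYP-D3(BJ)/def2-SVP in the gas phase that comes to -72.0 kcal/mol.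

Now stand on the saddle point itself, where you find a single imaginary frequency of 306i cm-1. Of the stretching of the four forming and breaking bonds in the imaginary mode, O9-O3 makes up 52%, and of the stretching of the four forming and breaking bonds in the imaginary mode, S7-O9 makes up 47%. Along the path the bonds change in one stage.

Take the bond that holds the proton. You meet O9-H9 at 0.99 Å at the reactant end of the path and then O9-H9 at 1.00 Å at the transition state. The forecast of 1.05 Å for O9-H9 came out 0.05 Å too long, which counts as a hit. And the peroxide link? Its length runs from O9-O3 at 1.43 Å at the reactant end of the path to O9-O3 at 1.78 Å at the transition state. The forecast of 1.85 Å for O9-O3 came out 0.07 Å too long, which counts as a hit.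

How far has each bond come at this point? By bond order is meant the Wiberg bond order in the IAO basis, by charge the IAO charge, at B3LYP-D3(BJ)/def2-SVP. The saddle point carries a bond order of 0.53 for O9-O3 at the transition state and a bond order of 0.32 for S7-O9. O9-O3 has made 46% of its change in bond order, and S7-O9 has made 29% of its change in bond order. For the proton's two bonds, O9-H9 has made 3% of its change in bond order, and H9-O6 has made 8% of its change in bond order. On average the four forming and breaking bonds stand at 22% of their change in bond order. The blind forecast that the transition state would be central does not hold: this is an early transition state.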